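`CC[C:4]#[N+:2][O-:5].CS[C:9]1=[CH:6]C(=O)C=CC1=O`

Two bonds have to be made in this step, C4-C6 and O5-C9, and the drawn structures show no bond that is lost outright. The reaction as drawn is `CC[C:4]#[N+:2][O-:5].CS[C:9]1=[CH:6]C(=O)C=CC1=O>>CC[C:4]1=[N:2][O:5][C@@:9]2(SC)C(=O)C=CC(=O)[C@@H:6]12`. As drawn, from left to right, this step is a 1,3-dipolar cycloaddition of a nitrile oxide to an alkene. In `CC[C:4]#[N+:2][O-:5]`, C4 carries the ethyl group and is joined by a triple bond to N2, which bears the positive formal charge; N2 is joined to O5, which bears the negative one. The other partner, `CS[C:9]1=[CH:6]C(=O)C=CC1=O`, is a six-membered ring with two carbonyl groups. In it C9 carries the methylthio group, C6 carries a hydrogen, and the two are joined by a double bond; the ring has a second carbon-carbon double bond, which stays as drawn.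

In the product, C6-C9 drops to a single bond. C4-N2, drawn triple on the left, is drawn double on the right. The new bonds close a five-membered ring of C4, N2, O5, C9 and C6, which shares the C6-C9 bond with the six-membered ring. C9 then holds O5, the methylthio group, C6 and a carbonyl carbon. The drawing alone leaves open how high the path climbs, where its saddle point lies and how the two new bonds are timed.

To follow the path, unless something else is named, barriers are counted from the complex of the two partners and given in electronic energy, in the gas phase, at B3LYP-D3(BJ)/def2-SVP. By bond order is meant the Wiberg bond order in the IAO basis. The atom pairs to watch are C4 with C6 and O5 with C9. Once 24% of the stretch of the path in which the bonds change lies behind, the electronic energy at B3LYP-D3(BJ)/def2-SVP in the gas phase has come to 12.8 kcal/mol above the complex of the two partners; C4-C6 measures 2.19 Å (bond order 0.26), O5-C9 measures 2.45 Å (0.14).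

Where does the transition state lie on this stretch? 30% of the stretch of the path in which the bonds change lies before the transition state. How high does it stand? The calculation gives a 13.2 kcal/mol barrier above the complex of the two partners, in electronic energy at B3LYP-D3(BJ)/def2-SVP in the gas phase, and beside it stands a 16.0 kcal/mol barrier above the complex of the two partners, in electronic energy at ωB97M-V/def2-TZVP//B3LYP-D3(BJ)/def2-SVP in the gas phase. Is that saddle point early or late? Early or late is judged here by the bond orders: on average the two forming bonds have come 27% of their way at the transition state (early under 40%, late over 60%), which makes it early; the place on the way, in per cent of the stretch, is a second measure. Which of C4-C6 and O5-C9 has come further there? C4-C6 is further along than O5-C9 at the transition state. And over the whole path, do the two bonds change together or one after the other? Along the path O5-C9 lags behind C4-C6. In figures, C4-C6 is half changed at 38% of the stretch of the path in which the bonds change, and O5-C9 is half changed at 67% of that stretch. The path has a single stage.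

Now O5 and C9 come back into view, with C4 and C6 beside them. Once 100% of the stretch of the path in which the bonds change lies behind, the electronic energy at B3LYP-D3(BJ)/def2-SVP in the gas phase has come to 17.9 kcal/mol below the complex of the two partners; C4-C6 measures 1.53 Å (bond order 0.94), O5-C9 measures 1.53 Å (0.84). In the calculation, from the point at 100% of that stretch the energy has 4.3 kcal/mol yet to fall to the minimum at the product end of the path. The step has a reaction energy that comes to -22.2 kcal/mol between the minima at the two ends of the path, in electronic energy at B3LYP-D3(BJ)/def2-SVP in the gas phase. B3LYP-D3(BJ)/def2-SVP puts this step's reaction energy too high: on the same geometries ωB97M-V/def2-TZVP gives -32.5 kcal/mol.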